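`C/[CH:7]=[CH:5]/[CH:4]=[CH2:8].N#C/[CH:3]=[CH:9]\C#N>>C[C@@H:7]1[CH:5]=[CH:4][CH2:8][C@H:3](C#N)[C@@H:9]1C#N`

`O=[N+]([O-])/[CH:7]=[CH:5]/[CH:4]=[CH2:8].N#C/[CH:3]=[CH:9]\C#N>>N#C[C@H:3]1[CH2:8][CH:4]=[CH:5][C@@H:7]([N+](=O)[O-])[C@H:9]1C#N`

One class holds both reactions shown: taken from left to right as drawn, either one is a Diels-Alder reaction.

The methyl member and the nitro member differ at a single place: C7 carries a methyl group in the methyl member and a nitro group in the nitro member. On the left-hand side of each reaction stand two separate molecules. One is an open chain of four carbons, C7, C5, C4 and C8, with double bonds C5-C7 and C8-C4. The other, identical in both members, is an alkene whose carbons C3 and C9 each bear a cyano group. On the right-hand side stands one molecule, a six-membered carbon ring running C7, C5, C4, C8, C3, C9. The bond changes are the same in both members. Two bonds form, C8-C3 and C7-C9, and they close the ring. C5-C7, C8-C4 and C3-C9 each drop to a single bond, and C4-C5 rises to a double bond. No connection between two atoms is gone from the right-hand side. The changed group is attached to C7 on both sides: on the left-hand side at a terminus of the chain, on the right-hand side at a ring carbon bonded to C5 and C9. C7 is thus itself one of the atoms whose bonds change, an end of the new bond C7-C9.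

For both members the reaction energy is taken between the separate, relaxed molecules of the two sides, right-hand side less left-hand side; reaction energies are ranked with their signs, the more negative being the lower, and not ranked at 1.0 kcal/mol or less apart; structures are not part of the comparison: reactants and products are those of B3LYP-D3(BJ)/def2-SVP, and so are the harmonic frequencies; the level B3LYP-D3(BJ)/def2-SVP and the gas phase are common to the four reaction energies; free energy is meant at 298.15 K, with each molecule as an ideal gas at 1 atm; two molecules end as one in both reactions: translation and rotation are given up for vibration, a loss of entropy that the free energy counts and the electronic energy does not. For the reaction energy in electronic energy the calculation returns -43.7 kcal/mol for the methyl member and -40.0 kcal/mol for the nitro member; the two differ by 3.7 kcal/mol, with the methyl member the lower. In free energy the reaction energy of the methyl member is -24.6 kcal/mol and that of the nitro member -21.5 kcal/mol: the methyl member is lower in reaction energy by 3.1 kcal/mol. The nitro member's reaction energy less the methyl member's equals the energy of an exchange on paper, in which the nitro member's reaction runs forwards and the methyl member's backwards. From electronic energy to free energy, +19.1 kcal/mol is the shift of the methyl member's reaction energy and +18.5 kcal/mol that of the nitro member's; the difference reads +3.7 kcal/mol in electronic energy and +3.1 kcal/mol in free energy and so changes by 0.6 kcal/mol. For 3,577 pairs from 3,821 reactions of the class, this change of the kind of energy shifts a reaction energy by 18.9 kcal/mol and the difference within a pair by 0.4 kcal/mol, median sizes; in eight pairs out of ten the difference changes by at most 0.8 kcal/mol; for the 2,301 pairs that can be ranked in electronic energy, the ranking in free energy is the same in 2,071, reversed in none and too close to call in 230; that count includes this pair. For one more pair from the class, take the difference as it stands in electronic energy and use that value in free energy: eight pairs out of ten stay within 0.8 kcal/mol; the ranking is kept in 2,071 of 2,301 ranked pairs; for a single reaction energy the median shift is 18.9 kcal/mol, two times the difference's 0.4 kcal/mol or more; what is measured is the change of the kind of energy, not the error of the harmonic treatment. This pair: a change of 0.6 kcal/mol in the difference, within the 0.8 kcal/mol that covers eight pairs in ten; the ranking is the same both times: the methyl member lies lower in electronic energy and in free energy.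

How often such an estimate holds was counted on some computed cases of the class; for further cases it may hold less often.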